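`CC(C)/[CH:2]=[S+:9]/[O-:8].FC(F)(F)[C:6]#[CH:7]>>CC(C)[C@H:2]1[S:9][O:8][C:6](C(F)(F)F)=[CH:7]1`

`FC(F)(F)c1cccc(/[CH:2]=[S+:9]/[O-:8])c1.FC(F)(F)[C:6]#[CH:7]>>FC(F)(F)c1cccc([C@H:2]2[S:9][O:8][C:6](C(F)(F)F)=[CH:7]2)c1`

One class holds both reactions shown: taken from left to right as drawn, either one is a 1,3-dipolar cycloaddition of a sulfine (a thiocarbonyl oxide) to an alkyne.

In the isopropyl member and the 3-(trifluoromethyl)phenyl member alike, the left-hand side holds two molecules, and one of them is the same alkyne: C6 and C7 are joined by a triple bond, C6 carries a trifluoromethyl group and C7 a hydrogen. The other molecule is a sulfine in which C2 is doubly bonded to S9 and S9 bears O8, with a formal positive charge on S9 and a formal negative charge on O8. The right-hand side of each reaction is one molecule built on a five-membered ring, which runs from C2 through S9, O8, C6 and C7 back to C2. Two bonds are new there, C2-C7 and O8-C6, and they join the two molecules of the left-hand side at both ends. No bond between labelled atoms is lost outright. C2-S9 drops to a single bond, C7-C6 is a double bond in the ring where the alkyne has a triple bond, and the formal charges on S9 and O8 are gone. The one group that is changed stands on C2, an atom whose bonds change, on the left-hand side and on the right-hand side alike. In the isopropyl member it is the isopropyl group, bonded to C2 through its central carbon. In the 3-(trifluoromethyl)phenyl member it is a phenyl ring bonded directly to C2, and the trifluoromethyl group of that ring stands further off, meta to the ring carbon that bears C2.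

The four reaction energies are electronic energies, computed for the gas phase; either member's reaction energy is a difference between the separate, relaxed molecules of the two sides: right-hand side less left-hand side; structures are not part of the comparison: reactants and products are those optimised at B3LYP-D3(BJ)/def2-SVP for both levels; two reaction energies within 1.0 kcal/mol of each other are too close to call; otherwise the more negative one is named as the lower.

The isopropyl member's reaction energy at B3LYP/def2-SVP amounts to -63.1 kcal/mol, the 3-(trifluoromethyl)phenyl member's to -59.5 kcal/mol; the difference comes to 3.6 kcal/mol, and the lower value belongs to the isopropyl member.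

For the reaction energy at B3LYP-D3(BJ)/def2-SVP the calculation returns -70.5 kcal/mol for the isopropyl member and -66.2 kcal/mol for the 3-(trifluoromethyl)phenyl member; the two differ by 4.3 kcal/mol, with the isopropyl member the lower.

On paper, the 3-(trifluoromethyl)phenyl member's reaction forwards and the isopropyl member's backwards add up to an exchange, whose energy is the 3-(trifluoromethyl)phenyl member's reaction energy less the isopropyl member's.

The isopropyl member's reaction energy shifts by -7.4 kcal/mol between B3LYP/def2-SVP and B3LYP-D3(BJ)/def2-SVP; the 3-(trifluoromethyl)phenyl member's shifts by -6.7 kcal/mol: the difference goes from +3.6 kcal/mol to +4.3 kcal/mol, a change of 0.7 kcal/mol.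

The count for this class covers 566 pairs built from 461 reactions: a pair's difference changes by a median of 0.7 kcal/mol, against 8.4 kcal/mol for a reaction energy alone, both as sizes; in eight pairs out of ten the change is 1.3 kcal/mol or less; of 429 pairs with a lower member at B3LYP/def2-SVP, that member is still the lower at B3LYP-D3(BJ)/def2-SVP in 390, the other one in 1, and the call is too close in 38; this pair was itself counted.

On a further pair from this class, no correction is applied: the difference at B3LYP/def2-SVP is taken over at B3LYP-D3(BJ)/def2-SVP, and eight times out of ten that misses by 1.3 kcal/mol or less; the ranking is kept in 390 of 429 ranked pairs; single reaction energies are shifted at least twice as much, 8.4 kcal/mol against 0.7 kcal/mol in the median; the 1.3 kcal/mol reflects how the differences scatter, not how accurate either level is.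

This pair's own difference changes by 0.7 kcal/mol between the two settings, within the rule's 1.3 kcal/mol; at B3LYP/def2-SVP as at B3LYP-D3(BJ)/def2-SVP, the lower reaction energy belongs to the isopropyl member.

How often such an estimate holds was counted on some computed cases of the class; for further cases it may hold less often.

The def2-SVP basis is too small for the bonds of oxidised sulfur. The reaction energies are better taken from ωB97M-V/def2-TZVP, which on the same geometries gives -57.6 kcal/mol for the isopropyl member and -56.6 kcal/mol for the 3-(trifluoromethyl)phenyl member. By those values the two reaction energies are too close to rank.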